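`O=[C:4]1[CH2:9]/[C:3](=C/c2ncco2)[O:7]1>>O=[C:4]=[O:7].C(c1ncco1)=[C:3]=[CH2:9]`

`O=[C:4]1[CH2:9]/[C:3](=C/c2ccncc2)[O:7]1>>O=[C:4]=[O:7].C(c1ccncc1)=[C:3]=[CH2:9]`

As drawn, from left to right, either reaction is a loss of carbon dioxide from a 4-alkylidene beta-lactone to an allene.

Same in the oxazol-2-yl member and the 4-pyridyl member: a four-membered lactone ring with an exocyclic carbon-carbon double bond on the ring carbon that carries the ring oxygen. Going round the ring: C4 is the carbonyl carbon, C9 the methylene, C3 the alkene carbon, and O7 the ring oxygen, which closes back onto C4. Two bonds break, C9-C4 and O7-C3, and the ring opens at these two places. C9-C3 rises to a double bond, and C4-O7 rises to a double bond. These atoms are neighbours from the start, with no new connection between them.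

The one change is the group on the exocyclic alkene carbon: an oxazole ring bound through the carbon between its nitrogen and oxygen in the oxazol-2-yl member, a pyridine ring bound through the carbon opposite its nitrogen in the 4-pyridyl member. That unlabelled carbon is bonded to C3 and keeps its double bond as drawn, so the group stands on the atom next to a reacting atom. Out come carbon dioxide, built from C4, O7 and the carbonyl oxygen, and an allene, with C9 as its methylene end, C3 as its central carbon and the group-bearing carbon as its other end.

The geometries come from B3LYP-D3(BJ)/def2-SVP for both levels; the zero of both barriers is the reactant at its lowest located minimum; all barriers here are electronic energies in the gas phase; no lower barrier is named where the two lie within 1.0 kcal/mol.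

For the oxazol-2-yl member the barrier at B3LYP-D3(BJ)/def2-SVP is 51.7 kcal/mol, for the 4-pyridyl member it is 49.3 kcal/mol, a gap of 2.4 kcal/mol with the 4-pyridyl member as the lower.

At ωB97M-V/def2-TZVP the barrier is 55.7 kcal/mol for the oxazol-2-yl member and 53.6 kcal/mol for the 4-pyridyl member: the 4-pyridyl member has the lower one, by 2.1 kcal/mol.

With the change of level the oxazol-2-yl member's barrier moves by +4.0 kcal/mol and the 4-pyridyl member's by +4.3 kcal/mol; the gap between the two, counted as the 4-pyridyl member's barrier less the oxazol-2-yl member's, changes from -2.4 kcal/mol to -2.1 kcal/mol, by 0.3 kcal/mol.

Taking the counted pairs of the class together, 48 pairs of 48 reactions, the median size of a barrier's move is 3.9 kcal/mol, that of a gap's move 0.3 kcal/mol; 0.5 kcal/mol or less holds for eight of ten gaps; 35 of the pairs have a gap that is called at B3LYP-D3(BJ)/def2-SVP: at ωB97M-V/def2-TZVP the order is kept in 32 of these, turned round in none and too close to call in 3; this pair is among those counted.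

For a further pair of this class, what the gap is at B3LYP-D3(BJ)/def2-SVP serves as the estimate at ωB97M-V/def2-TZVP, and 0.5 kcal/mol is what eight of ten keep within; a single barrier is another matter: its median move, 3.9 kcal/mol, is at least twice the gap's, 0.3 kcal/mol; these numbers leave aside how near either level comes to the truth.

Here the gap moves by 0.3 kcal/mol and so lies within the 0.5 kcal/mol that eight of ten keep; the 4-pyridyl member has the lower barrier at B3LYP-D3(BJ)/def2-SVP and at ωB97M-V/def2-TZVP alike: the order holds.

How often such an estimate holds was counted on some computed cases of the class; for further cases it may hold less often.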